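`O=[C:8]1[CH2:1][C@@:9](c2ccccc2)(c2ccoc2)[O:5]1`

You want the bonds C1-C9 and O5-C8 in view, and the reaction that holds them is this: `O=[C:8]1[CH2:1][C@@:9](c2ccccc2)(c2ccoc2)[O:5]1>>O=[C:8]=[CH2:1].c1ccc([C:9](c2ccoc2)=[O:5])cc1`. The step drawn here, read from left to right, is a [2+2] cycloreversion of a beta-lactone to a ketene and a carbonyl compound.

What do you have on the left? One molecule, `O=[C:8]1[CH2:1][C@@:9](c2ccccc2)(c2ccoc2)[O:5]1`, with a ring of four atoms: C8, C1, C9 and O5. Read it atom by atom. C8 is the carbonyl carbon. Its carbonyl oxygen stands outside the ring, and its two ring neighbours are C1 and O5. C1 is a methylene carbon with two hydrogens, and it links C8 to C9. And C9? It carries no hydrogen: it bears O5, C1, a phenyl ring and a furan ring. The furan ring is joined to C9 through a ring carbon that has one carbon between it and the furan oxygen. Those four substituents on C9 are all different, which makes C9 the stereocentre of the molecule.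

Which bonds change? Two bonds break, C1-C9 and O5-C8, and these two ring bonds share no atom. What about the other two ring bonds? They stay, and each rises to a double bond: C1-C8 and C9-O5. Does any bond form between atoms that were apart? No. The phenyl ring, the furan ring, the two hydrogens on C1 and the carbonyl oxygen on C8 stand outside the list of changing bonds.

So one molecule gives two. In the ketene `[CH2:1]=[C:8]=O`, C8 bears a new double bond to C1 beside the one to its oxygen. In the ketone `[O:5]=[C:9](c1ccccc1)c1ccoc1`, C9 bears a double bond to O5 and holds both rings, and its stereocentre is gone.

Both barriers count from the reactant at its lowest located minimum, at B3LYP-D3(BJ)/def2-SVP, with geometries and harmonic frequencies of that level, as an ideal gas at 298.15 K and 1 atm; in this class one molecule passes through the saddle point. Added here are the changes in zero-point energy and thermal enthalpy and the entropy term, which is minus the temperature times the change in entropy. In electronic energy 41.5 kcal/mol, in free energy 40.1 kcal/mol: this reaction's correction comes to -1.4 kcal/mol. 166 reactions counted for the class: a median correction of -3.4 kcal/mol, four in five between -4.2 kcal/mol and -2.7 kcal/mol; here it lies over that range. What to try on a further reaction of the class: take off 3.4 kcal/mol, allow a margin of 0.8 kcal/mol; at least four cases in five stayed inside that. Here: 38.1 kcal/mol with the median correction, 40.1 kcal/mol by the calculation: 2.0 kcal/mol apart, outside the margin.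

How often such an estimate holds was counted on some computed cases of the class; for further cases it may hold less often.

B3LYP-D3(BJ)/def2-SVP puts this step's electronic barrier too low: on the same geometries ωB97M-V/def2-TZVP gives 50.8 kcal/mol.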